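The forecaster's first thought on seeing `C1CN([C@H](C(Nc2c(cccc2C)C)=O)C[N:2]2CCCC2)CC1.N(C)C([CH2:5][Cl:9])=O>>Cc1c(c(ccc1)C)NC([C@H](C[N+:2]1(CCCC1)[CH2:5]C(=O)NC)N1CCCC1)=O.[Cl-:9]` was that two neutral partners should give a separated charge pair. What happens here is an SN2 attack on an alkyl halide by a tertiary amine. Look at the drawing with me. In the substrate N2 is a ring nitrogen, and in the chloroacetamide C5 bears Cl9 next to a carbonyl group. N2-C5 forms and C5-Cl9 breaks.

So how costly should this be? The forecaster reasoned that nothing outside the molecule could stabilise the new charges. It expected a costly step for that reason.

What should make it cheaper? The forecaster argued that the carbonyl next to C5 should stabilise the carbon under attack. It thought that the amide hydrogen of the chloroacetamide could lean toward the departing chloride. It judged the ring nitrogen to be a good nucleophile.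

And what should work against the step? The forecaster pictured a branched side chain on N2 that would hinder the approach. It reasoned that a well-bound pair of partners would raise the barrier as well. From this balance it guessed one figure for the barrier.

What did you get for the geometry, on the same reasoning? The forecaster reasoned that the chloride should stay fairly close for want of help with the charge, but that the amide hydrogen would let it leave further. It expected C5-Cl9 to be clearly stretched at the transition state. It expected N2-C5 to be somewhat longer than in the product.

Now turn to the calculation. Both geometries and energies were taken from OrbMol v2, a neural network potential. Barriers count from the complex of both partners, in gas-phase electronic energy, save where noted. How high is the barrier? For this step the calculation gives a barrier of 27.8 kcal/mol. The blind guess of 21.0 kcal/mol for the barrier ended up 6.8 kcal/mol too low. The barrier rests on one starting conformer.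

Next, the two bonds themselves. Wiberg bond orders and charges are those of GFN2-xTB. The computed structure shows a bond order of 0.32 for N2-C5 in the transition structure and a bond order of 0.53 for C5-Cl9.

What about the distances? Take the bond that forms, N2-C5. Here you read an N2-C5 distance of 1.50 Å at the product end of the path and an N2-C5 distance of 2.10 Å in the transition state. The guess of 2.01 Å for N2-C5 came out 0.09 Å too short.

Now the bond that breaks, C5-Cl9. The optimised structures have C5-Cl9 of length 1.80 Å at the path's start and a C5-Cl9 distance of 2.28 Å at the saddle point. The guess of 2.38 Å for C5-Cl9 came out 0.10 Å too long. The potential mimics ωB97M-V/def2-TZVPD.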